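Take the drawing first and look at what sits on the reacting atoms: `C/[N+:7]([CH2-:2])=[CH:8]/C.C[C:4]#[C:6]c1ncco1>>C[N:7]1[CH2:2][C:6](c2ncco2)=[C:4](C)[C@H:8]1C`. On the left stands a chain of three atoms, C2, N7 and C8. C2 is a methylene end with the formal negative charge, N7 carries a methyl group and the formal positive charge, and C8 carries a methyl group and one hydrogen. In the other molecule, C4 and C6 are joined by a triple bond: C4 carries a methyl group, and C6 carries a five-membered ring holding one nitrogen and one oxygen.

The step drawn here, read from left to right, is a 1,3-dipolar cycloaddition of an azomethine ylide to an alkyne.

What must change? Two bonds form, C8-C4 and C2-C6. C8-N7 drops to a single bond, and C4-C6 ends up as a double bond. At the saddle point the reacting atoms form a ring of five atoms.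

The saddle point and the minima on both sides were optimised at B3LYP-D3(BJ)/def2-SVP in gas phase, and every other level here is a single point on those geometries. So you have three open questions. How high is the barrier at the level of the optimisation? What do the other levels give? And by how much does each one differ?

One convention before any number: what follows is electronic energy at B3LYP-D3(BJ)/def2-SVP in the gas phase, with each barrier counted from the complex of the two partners, wherever nothing else is named. Here the calculation finds a barrier that comes to 6.0 kcal/mol in electronic energy above the complex of the two partners at B3LYP-D3(BJ)/def2-SVP in the gas phase. The first single point shows a barrier that comes to 7.3 kcal/mol in electronic energy above the complex of the two partners at B3LYP/def2-SVP//B3LYP-D3(BJ)/def2-SVP in the gas phase. And the next level in line? It brings a barrier that comes to 4.3 kcal/mol in electronic energy above the complex of the two partners at B3LYP-D3(BJ)/6-31G(d)//B3LYP-D3(BJ)/def2-SVP in the gas phase. A change of functional on that basis set gives a barrier that comes to 5.5 kcal/mol in electronic energy above the complex of the two partners at M06-2X/6-31G(d)//B3LYP-D3(BJ)/def2-SVP in the gas phase. Swap the basis set and you have a barrier that comes to 7.4 kcal/mol in electronic energy above the complex of the two partners at M06-2X/def2-TZVP//B3LYP-D3(BJ)/def2-SVP in the gas phase. The final single point leaves you with a barrier that comes to 7.6 kcal/mol in electronic energy above the complex of the two partners at ωB97X-D/6-311+G(d,p)//B3LYP-D3(BJ)/def2-SVP in the gas phase.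

Now the two ends of the path: what separates them? Take the levels in the same order. You start with a -78.1 kcal/mol reaction energy in electronic energy between the minima at the two ends of the path at B3LYP-D3(BJ)/def2-SVP in the gas phase. Then comes a -77.5 kcal/mol reaction energy in electronic energy between the minima at the two ends of the path at B3LYP/def2-SVP//B3LYP-D3(BJ)/def2-SVP in the gas phase. The third entry is a -81.2 kcal/mol reaction energy in electronic energy between the minima at the two ends of the path at B3LYP-D3(BJ)/6-31G(d)//B3LYP-D3(BJ)/def2-SVP in the gas phase. The fourth is a -85.3 kcal/mol reaction energy in electronic energy between the minima at the two ends of the path at M06-2X/6-31G(d)//B3LYP-D3(BJ)/def2-SVP in the gas phase. The fifth is a -76.8 kcal/mol reaction energy in electronic energy between the minima at the two ends of the path at M06-2X/def2-TZVP//B3LYP-D3(BJ)/def2-SVP in the gas phase. The sixth is a -82.4 kcal/mol reaction energy in electronic energy between the minima at the two ends of the path at ωB97X-D/6-311+G(d,p)//B3LYP-D3(BJ)/def2-SVP in the gas phase.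

Back to the barrier, and to your last question: how large is each shift against the level of the optimisation? Begin where the single points began: in electronic energy in the gas phase, the change from B3LYP-D3(BJ)/def2-SVP to B3LYP/def2-SVP//B3LYP-D3(BJ)/def2-SVP raises the barrier, counted from the complex of the two partners, by 1.3 kcal/mol. For the second single point, in electronic energy in the gas phase, the change from B3LYP-D3(BJ)/def2-SVP to B3LYP-D3(BJ)/6-31G(d)//B3LYP-D3(BJ)/def2-SVP lowers the barrier, counted from the complex of the two partners, by 1.7 kcal/mol. For the third, in electronic energy in the gas phase, the change from B3LYP-D3(BJ)/def2-SVP to M06-2X/6-31G(d)//B3LYP-D3(BJ)/def2-SVP moves the barrier, counted from the complex of the two partners, by 0.5 kcal/mol: the two values count as about the same. For the fourth, in electronic energy in the gas phase, the change from B3LYP-D3(BJ)/def2-SVP to M06-2X/def2-TZVP//B3LYP-D3(BJ)/def2-SVP raises the barrier, counted from the complex of the two partners, by 1.4 kcal/mol. And for the fifth, in electronic energy in the gas phase, the change from B3LYP-D3(BJ)/def2-SVP to ωB97X-D/6-311+G(d,p)//B3LYP-D3(BJ)/def2-SVP raises the barrier, counted from the complex of the two partners, by 1.6 kcal/mol.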